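Which groups sit on or next to the reacting atoms can be read off the reaction as drawn: `COC(=O)[C:1]1=[C:9](C(=O)OC)[C:5](=[O:7])[C:2](=[O:6])[O:8]1>>COC(=O)[C:1]([C:9](C(=O)OC)=[C:5]=[O:7])=[O:8].[C-:2]#[O+:6]`. As drawn, from left to right, this step is a loss of carbon monoxide from a furan-2,3-dione to an alpha-oxoketene.

What is the molecule on the left? It is a five-membered ring of C1, C9, C5, C2 and O8. A methyl ester group stands on C1 and another on C9, and these two carbons share the ring's carbon-carbon double bond. C5 carries the carbonyl oxygen O7. C2 carries the carbonyl oxygen O6 and is bonded to the ring oxygen O8, whose other neighbour is C1.

What stands on the right? There are two molecules. One is an open chain in which C1 is a ketone carbon, double-bonded to O8 and bearing its methyl ester group. Its neighbour C9 carries the second methyl ester group and a double bond to C5, and C5 has double bonds to both C9 and O7, which makes up the ketene unit. The other molecule is carbon monoxide, made of C2 and O6, with a formal negative charge on C2 and a formal positive charge on O6.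

Which bonds are gone? O8-C2 breaks and C2-C5 breaks, both of them ring bonds at C2.

Which bonds are new? No pair of atoms is joined on the right that was unjoined on the left. O8-C1 rises to a double bond, C5-C9 rises to a double bond, and C9-C1 drops to a single bond. C2-O6, a double bond on the left, is the triple bond of carbon monoxide on the right.

The geometries come from B3LYP-D3(BJ)/def2-SVP and stay the same at both levels; reaction energies are differences between the separate, relaxed molecules of the two sides; all energies are electronic energies in the gas phase. This step's reaction energy is 12.8 kcal/mol at B3LYP-D3(BJ)/def2-SVP and 7.2 kcal/mol at ωB97M-V/def2-TZVP; that is a shift of -5.6 kcal/mol. For this class (350 counted steps), the median shift is -8.0 kcal/mol, with eight of ten between -8.7 kcal/mol and -6.3 kcal/mol; this step, one of those counted, lies over that span. For a further step in this class, its reaction energy at B3LYP-D3(BJ)/def2-SVP less 8.0 kcal/mol stands for the one at ωB97M-V/def2-TZVP, give or take 1.7 kcal/mol (how far that span reaches from its median); that margin is on the change of level alone. Worked on this step, 12.8 kcal/mol less 8.0 kcal/mol makes 4.8 kcal/mol; the calculation at ωB97M-V/def2-TZVP has 7.2 kcal/mol; the difference, 2.4 kcal/mol, is outside the margin.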